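A: The forecaster's first thought on seeing `C/[N:2]=[N:7]\[CH3:1]` and `C/[N:2]=[NH+:7]\[CH2-:1]` was of a hydrogen sliding from a carbon to the nitrogen next to it. H1 sits on C1, and C1 is bonded to N7. In the product the former H1 sits on N7, which then carries a formal positive charge, while C1 carries a formal negative one.

B: What bonds have to change for that?

A: As drawn, C1-H1 breaks and N7-H1 forms. At the saddle point C1, N7 and H1 make a three-membered ring. N2 lies outside it.

B: How did the forecaster get from there to a barrier?

A: The forecaster reasoned that the moving hydrogen would be poorly bonded to both partners at once. It thought the bond from carbon to hydrogen should be hard to break, and it expected weak overlap in so small a ring. The forecaster also assumed that a product with separated charges would lie high above the reactant with nothing around it to help. The forecaster concluded that the climb should be costly.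

B: And the look of the transition state?

A: The forecaster inferred that a high-lying product should pull the saddle point toward the product side. It expected H1 to be already close to N7, and it expected the old bond to carbon to be clearly stretched. Its guess for the position was therefore late.

B: Then to the calculation, geometry to begin with. Where does H1 start and where does it end?

A: The optimised path begins with C1-H1 measuring 1.10 Å at the reactant end of the path and finishes with N7-H1 measuring 1.02 Å at the product end of the path.

B: And in between, for the new bond?

A: The saddle point has N7-H1 measuring 1.21 Å at the transition state. On that distance, the forecast of 1.30 Å for N7-H1 came out 0.09 Å too long, which counts as a hit.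

B: The old bond?

A: There the structure shows C1-H1 measuring 1.41 Å. The forecast of 1.35 Å for C1-H1 came out 0.06 Å too short, which counts as a hit.

B: Is it a proper saddle point for this motion?

A: It carries a single imaginary frequency of 1742i cm-1. Within that mode, C1-H1 makes up 58% of the stretching of the two forming and breaking bonds in the imaginary mode, and N7-H1 makes up 42% of the stretching of the two forming and breaking bonds in the imaginary mode.

B: Lengths alone do not say how far each bond has come. What do the bond orders say?

A: A word on terms: by bond order is meant the Wiberg bond order in the IAO basis, by charge the IAO charge, at B3LYP-D3(BJ)/def2-SVP. The ring then holds a bond order of 0.49 for N7-H1 at the transition state and a bond order of 0.38 for C1-H1.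

B: And the heavy-atom bonds around them?

A: The same analysis gives a bond order of 1.24 for C1-N7 and a bond order of 1.58 for N7-N2.

B: Does charge pile up on the hydrogen or the carbon?

A: H1 goes from 0.14 e on H1 at the reactant end of the path to 0.29 e on H1 at the transition state. For the carbon the values are -0.32 e on C1 at the reactant end of the path and -0.33 e on C1 at the transition state.

B: How far along is each bond, as a share of its whole change?

A: Here N7-H1 has made 56% of its change in bond order, and C1-H1 has made 60% of its change in bond order. Further, on average the two forming and breaking bonds stand at 58% of their change in bond order, with a synchronicity of 0.97 at the transition state.

B: Which settles where the saddle point lies?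

A: As to its place on the path, the blind forecast that the transition state would be late does not hold: this is a central transition state.

B: Now the energies. What convention?

A: This one: what follows is electronic energy at ωB97M-V/def2-TZVP on geometries from B3LYP-D3(BJ)/def2-SVP in the gas phase wherever nothing else is named, with each barrier counted from the minimum at the reactant end of the path. The two ends of the path are separated by a reaction energy of 12.3 kcal/mol in electronic energy between the minima at the two ends of the path at ωB97M-V/def2-TZVP//B3LYP-D3(BJ)/def2-SVP in the gas phase.

B: And how high is the climb, across the methods tried?

A: The geometry level itself yields a barrier in electronic energy above the minimum at the reactant end of the path at B3LYP-D3(BJ)/def2-SVP in the gas phase that comes to 57.6 kcal/mol. A second functional brings a barrier in electronic energy above the minimum at the reactant end of the path at M06-2X/def2-TZVP//B3LYP-D3(BJ)/def2-SVP in the gas phase that comes to 60.6 kcal/mol. The reference method arrives at a barrier in electronic energy above the minimum at the reactant end of the path at ωB97M-V/def2-TZVP//B3LYP-D3(BJ)/def2-SVP in the gas phase that comes to 61.6 kcal/mol.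

B: Against the figure named beforehand?

A: For the height, the blind forecast of 68.0 kcal/mol for the barrier in electronic energy above the minimum at the reactant end of the path at ωB97M-V/def2-TZVP//B3LYP-D3(BJ)/def2-SVP in the gas phase came out 6.4 kcal/mol too high.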